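`C1[C@@H]2[C@H]1[C@@H:2]1[CH:3]=[N:4][C@H:5]2[N:7]=[N:9]1`

C2-N9 and N7-C5 are the two bonds to look at in `C1[C@@H]2[C@H]1[C@@H:2]1[CH:3]=[N:4][C@H:5]2[N:7]=[N:9]1>>C1[C@@H]2[C@H]1[CH:2]=[CH:3][N:4]=[CH:5]2.[N:9]#[N:7]`. The starting material holds a six-membered ring of C2, C3, N4, C5, N7 and N9, with one double bond between C3 and N4 and another between N7 and N9. C2, C3 and C5 each carry one hydrogen, and N4 carries none. C2 and C5 are each also joined to one of the two methine carbons of a cyclopropane, whose third corner is a methylene group. Those two carbons link C2 to C5 across the ring, and the reacting atoms carry no other substituent. C2-N9 and N7-C5 both break, and N9-N7 rises to a triple bond as the two nitrogens leave as dinitrogen. In the ring left behind, C2-C3 rises to a double bond, N4-C3 drops to a single bond and C5-N4 rises to a double bond.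

The numbers of 37 reactions of our own computing, each, as drawn, a retro-Diels-Alder loss of dinitrogen from the bridged adduct of an azine and an alkene or allene, stand together on a card (a summary in numbers, counted over reactions of one class) of this reaction's class; they all start from the adduct of 3-methyl-1,2,4,5-tetrazine, pyridazine or a 1,2,4-triazine, and ethene, a monosubstituted alkene, an (E)-1,2-disubstituted alkene, a 1,1-disubstituted alkene or a cyclopropene; their size: 9 to 12 non-hydrogen atoms in all. Electronic energies throughout, at ωB97M-V/def2-TZVP//B3LYP-D3(BJ)/def2-SVP in the gas phase; barriers are measured from the minimum at the reactant end of the path. From 8.8 kcal/mol to 11.4 kcal/mol run the middle eight tenths of the card's barriers; the median of all is 10.0 kcal/mol. As an estimate for a member left out, the median of the others has a mean absolute error of 0.8 kcal/mol; for 92% of the members it lies within two kcal/mol. Estimated from the other members alone, this reaction's barrier is 10.0 kcal/mol. For this reaction the calculation gives a barrier of 4.6 kcal/mol. Of the card's barriers eight in ten fill a range, and this one lies under its lower end. The estimate is 5.4 kcal/mol too high; this miss is larger than the card's mean error, 0.8 kcal/mol. The card tells the two breaking bonds by their length: in each of its reactions the shorter one and the longer one; at the saddle point, for the shorter breaking bond (N7-C5 here) eight of ten of the card's reactions have 1.79 Å to 1.82 Å, the card estimates 1.81 Å, and the calculation gives 1.73 Å; for the longer breaking bond (C2-N9 here) eight of ten of the card's reactions have 1.81 Å to 1.84 Å, the card estimates 1.83 Å, and the calculation gives 1.77 Å.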